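Bonds to sort out in `CCO[C:7](=O)[CH-:1][N+:8](C)(C)[CH2:3][CH:5]=[CH2:4]>>CCO[C:7](=O)[C@H:1]([CH2:4][CH:5]=[CH2:3])[N:8](C)C`: C4-C1 has to be made and C3-N8 has to be broken. The step drawn here, read from left to right, is a [2,3]-sigmatropic rearrangement of an allylic sulfonium or ammonium ylide.

Start with the reactant. It is one neutral molecule that carries a formal plus charge on N8 and a formal minus charge on the neighbouring C1. N8 holds four carbon substituents: C1, two methyl groups and C3. C1 carries one hydrogen and the ester carbon C7, and C7 has its carbonyl oxygen and its ethoxy group. C3 is a methylene bonded to C5. C5 carries one hydrogen and is double-bonded to the terminal methylene C4. Reading along the skeleton gives the chain C1, N8, C3, C5, C4, so the two atoms of the new bond stand at the ends of that chain. The two methyl groups on N8 and the ethyl group of the ester are bystanders: the drawing changes none of their bonds.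

In the product, C4-C1 is the new bond and C3-N8 is lost, while C5-C3 rises to a double bond and C4-C5 drops to a single bond. C1 now bears its hydrogen, C7, N8 and C4, and it is drawn as a stereocentre with one configuration. N8 is a neutral amine nitrogen with three carbon substituents, and C3 is now the terminal alkene methylene. Neither N8 nor C1 carries a formal charge any more.

Geometries from B3LYP-D3(BJ)/def2-SVP; on them electronic energies in the gas phase, barriers from the reactant at its lowest located minimum. 8.6 kcal/mol at B3LYP-D3(BJ)/def2-SVP, 8.7 kcal/mol at B3LYP-D3(BJ)/def2-TZVP: this step's barrier moves by +0.1 kcal/mol between the two. Among the 31 steps of its class computed alike the median move is +1.7 kcal/mol; between -0.1 kcal/mol and +2.3 kcal/mol lie eight of ten: this step lies inside that span. The barrier at B3LYP-D3(BJ)/def2-SVP with the class's median added came within 1.8 kcal/mol of the barrier at B3LYP-D3(BJ)/def2-TZVP in eight of ten or more of these steps: allow for as much on a next step of the class. For this step too the sum came within the allowance: 10.3 kcal/mol, 1.6 kcal/mol from its barrier at B3LYP-D3(BJ)/def2-TZVP; with nothing added the two barriers lie 0.1 kcal/mol apart; this step is itself among the 31 steps counted.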